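`COC(=O)[C:6]1=[C:1](OC(C)=O)[N:10](C)[C:4](=[O:7])[C:2]1=[O:5]>>COC(=O)[C:6](/[C:1](OC(C)=O)=[N:10]/C)=[C:2]=[O:5].[C-:4]#[O+:7]`

`COC(=O)[C:6]1=[C:1](C(F)(F)F)[N:10](C)[C:4](=[O:7])[C:2]1=O>>COC(=O)[C:6](/[C:1](C(F)(F)F)=[N:10]/C)=[C:2]=O.[C-:4]#[O+:7]`

The two reactions drawn here belong to one class: read from left to right, each is a loss of carbon monoxide from a pyrrole-2,3-dione to an imidoylketene.

What stays the same in the acetoxy member and the trifluoromethyl member is the reacting frame. Each reactant is a five-membered ring of four carbon atoms and one nitrogen atom. Going round the ring, N10 carries a methyl group and is bonded to C4, a carbonyl carbon that holds O7. C4 is bonded to C2, a second carbonyl carbon, and C2 is bonded to C6, which bears a methyl ester group. C6 is joined by a double bond to C1, and C1 closes the ring back to N10. Two bonds break in the reaction as drawn, N10-C4 and C4-C2, and these two cuts release C4 with O7 as carbon monoxide. The ring opens, and C4-O7 rises to a triple bond, N10-C1 rises to a double bond, C6-C1 drops to a single bond and C2-C6 rises to a double bond, giving a ketene unit at C2. The one group that is changed sits on C1: an acetoxy group, bonded through oxygen, in the acetoxy member, and a trifluoromethyl group, bonded through carbon, in the trifluoromethyl member. C1 stands next to N10, one end of the breaking N10-C4 bond. Each member gives two products: carbon monoxide and an open-chain imidoylketene that carries the changed group on C1, the methyl group on N10 and the ester group on C6.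

Both members' barriers are counted from the reactant at its lowest located minimum; one set of geometries, from B3LYP-D3(BJ)/def2-SVP, serves both kinds of energy, and the harmonic frequencies come from there too; no lower barrier is named where the two lie within 1.0 kcal/mol; all barriers here come from one level, B3LYP-D3(BJ)/def2-SVP, in the gas phase; for the free energies every molecule counts as an ideal gas at 1 atm and 298.15 K.

In electronic energy, the acetoxy member has a barrier of 42.4 kcal/mol and the trifluoromethyl member one of 43.3 kcal/mol; with 0.9 kcal/mol between the two, the barriers are too close to call.

For the acetoxy member the barrier in free energy is 37.9 kcal/mol, for the trifluoromethyl member it is 39.3 kcal/mol; the gap is 1.4 kcal/mol, and the lower barrier is the acetoxy member's.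

With the change of the kind of energy the acetoxy member's barrier moves by -4.5 kcal/mol and the trifluoromethyl member's by -4.0 kcal/mol; taken as the trifluoromethyl member's barrier less the acetoxy member's, the gap is +0.9 kcal/mol in electronic energy and +1.4 kcal/mol in free energy, a move of 0.5 kcal/mol.

Over 202 counted pairs, made of 139 reactions of this class, 4.6 kcal/mol is the median size of a barrier's move and 0.3 kcal/mol that of a gap's; eight of ten gaps move by 0.8 kcal/mol or less; where the gap is called in electronic energy, in 139 pairs, the order holds in free energy in 133, turns in none and is too close to call in 6; this pair is among those counted.

Turning to a further pair of the class, the gap in free energy is estimated as the gap in electronic energy, plus or minus 0.8 kcal/mol in eight cases of ten; the barriers themselves move at least twice as far: 4.6 kcal/mol in the median against 0.3 kcal/mol; none of these numbers says how accurate the harmonic treatment is.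

Here the gap moves by 0.5 kcal/mol, which is within the allowance of 0.8 kcal/mol; in electronic energy the two are too close to call; in free energy the acetoxy member has the lower barrier.

How often such an estimate holds was counted on some computed cases of the class; for further cases it may hold less often.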